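Question: which bonds change in this step, and what barrier does the calculation give for it at two levels of theory, set beside the other steps of its class?

In `O=[C:1]1[CH2:7][C@@H:3](c2cccc(C(F)(F)F)c2)[O:4]1>>O=[C:1]=[O:4].FC(F)(F)c1cccc([CH:3]=[CH2:7])c1`, C3 carries one hydrogen and a phenyl ring, and that ring bears the trifluoromethyl group in the meta position. C3 is also the one stereocentre of the reactant. C7, next to it, is a methylene carbon with two hydrogens. C1 is a carbonyl carbon, with an oxygen outside the ring joined to it by a double bond. O4 is the ring oxygen, bonded to C1 and to C3. The atoms C1, C7, C3 and O4 make up a four-membered ring, and the carbonyl group with O4 makes that ring a cyclic ester. All species as drawn are neutral, with no formal charges.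

As drawn, from left to right, this step is a loss of carbon dioxide from a beta-lactone ([2+2] cycloreversion to an alkene).

Two ring bonds break: C7-C1 and C3-O4. These two share no atom, and each of the four ring atoms is an end of one of them. The other two ring bonds remain in place: C7-C3 rises to a double bond, and O4-C1 rises to a double bond. One molecule thus gives two. The piece from C1 and O4 is `O=[C:1]=[O:4]`, in which C1 bears two double bonds to oxygen and no bond to carbon. The piece from C3 and C7 is `[CH2:7]=[CH:3]c1cccc(C(F)(F)F)c1`, whose new carbon-carbon double bond joins C3, still bearing its hydrogen and the substituted phenyl ring, to the methylene end C7. C3 is no stereocentre there.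

The geometries come from B3LYP-D3(BJ)/def2-SVP; the barriers, electronic energies in the gas phase, count from the reactant at its lowest located minimum. At M06-2X/def2-TZVP this step's barrier is 41.1 kcal/mol, at ωB97M-V/def2-TZVP 40.4 kcal/mol: a move by -0.7 kcal/mol. In its class, 167 steps computed alike, the same change comes to -0.6 kcal/mol in the median and to between -1.2 kcal/mol and 0.0 kcal/mol in eight of ten: this step lies inside that span. A next step of this class computed alike: its barrier at M06-2X/def2-TZVP plus the class's median, give or take 0.6 kcal/mol, is what to expect at ωB97M-V/def2-TZVP: it held in eight of ten or more of these steps. For this step the sum is 40.5 kcal/mol and the barrier at ωB97M-V/def2-TZVP 40.4 kcal/mol: 0.1 kcal/mol apart, within the allowance; taken as it is, the barrier at M06-2X/def2-TZVP misses that at ωB97M-V/def2-TZVP by 0.7 kcal/mol; this step is itself among the 167 steps counted.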